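A: Start with what the forecaster had on the page. It saw the two structures, `Nc1[n:2][c:4](O)[nH:5][cH:8]1` and `NC1=[C-:8][NH2+:5][C:4](O)=[N:2]1`, the list of bonds that change, and the question. It saw no energy, no length and no charge from the calculation.

B: And the drawn structures say what?

A: A five-membered ring with two nitrogens. C8 carries H8, and its ring neighbour N5 already carries a hydrogen of its own. In the step C8-H8 breaks and N5-H8 forms. The product is drawn with a negative formal charge on C8 and a positive one on N5, which then holds two hydrogens. C8, H8 and N5 make a ring of three atoms at the saddle point.

B: How did the forecaster get from there to a barrier?

A: The forecaster reasoned that the hydrogen would have to bridge two atoms already held close by their ring bond. It expected acute angles at H8 and poor overlap with both partners. The forecaster thought the product would lie high as well, since the separated charges would find little support from the hydroxy and amino groups. From these two points it expected a costly step.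

B: And the position of the saddle point?

A: The forecaster argued that a product so high in energy should pull the transition state toward the product side. It pictured H8 as largely handed over. It expected both partial bonds to be stretched to roughly the same degree, and it guessed the breaking one to be slightly the longer.

B: Then the geometry. Where does H8 sit?

A: The calculation gives C8-H8 at 1.09 Å at the reactant end of the path. At the saddle point it finds 1.11 Å for N5-H8 and 1.51 Å for C8-H8 at the transition state. For reference, the finished bond is N5-H8 at 1.03 Å at the product end of the path.

B: Lengths are one measure. What do the bond orders say?

A: A convention before that: bond orders are Wiberg bond orders in the IAO basis and charges are IAO charges. The calculation gives N5-H8 with a bond order of 0.60 at the transition state and C8-H8 with a bond order of 0.25. Counted as progress, N5-H8 has made 70% of its change in bond order, and C8-H8 has made 74% of its change in bond order.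

B: So which of the two is further on?

A: By the calculation, C8-H8 and N5-H8 are about equally far along at the transition state. As for the course of the path, the path runs in one stage.

B: Does the charge separation of the drawn product show at the saddle point?

A: For the carbon the calculation gives a charge of -0.22 e on C8 at the reactant end of the path and a charge of -0.45 e on C8 at the transition state. For the migrating hydrogen it gives a charge of 0.14 e on H8 at the reactant end of the path and a charge of 0.31 e on H8 at the transition state.

B: Now the energies. Counted how?

A: The convention is this: barriers are counted from the minimum at the reactant end of the path; unless something else is named they are given in electronic energy, in the gas phase, at B3LYP-D3(BJ)/def2-SVP. The calculation gives a barrier of 93.5 kcal/mol in electronic energy above the minimum at the reactant end of the path at B3LYP-D3(BJ)/def2-SVP in the gas phase. For the step as a whole it gives a reaction energy of 85.2 kcal/mol in electronic energy between the minima at the two ends of the path at B3LYP-D3(BJ)/def2-SVP in the gas phase.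

B: Then go through the guesses one at a time. The height?

A: On the height, the blind forecast of 72.0 kcal/mol for the barrier in electronic energy above the minimum at the reactant end of the path at B3LYP-D3(BJ)/def2-SVP in the gas phase came out 21.5 kcal/mol too low.

B: The position of the saddle point?

A: On that, the blind forecast that the transition state would be late holds: the transition state is late.

B: The new bond to nitrogen?

A: There the blind forecast of 1.34 Å for N5-H8 at the transition state came out 0.23 Å too long.

B: And the bond to carbon?

A: There the forecast of 1.38 Å for C8-H8 came out 0.13 Å too short, which counts as a hit.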